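Question: how high is the barrier of the step `N[C:3](O)=[CH2:2].C[C:1](=O)[NH2:8]>>C[C:1](=O)[C:3](N)(O)[CH2:2][NH2:8]`, and what does its transition state look like?

The forecaster could see the structures, the bonds that change, the level and the medium, and it could see no number of the calculation. Partner A is `C[C:1]([NH2:8])=O`, which bears C1 and N8, and partner B is `[CH2:2]=[C:3](N)O`, which bears C2 and C3. In partner B, C3 carries an amino group and a hydroxy group and is joined by a double bond to the terminal C2. In partner A, C1 is the carbonyl carbon, with a methyl group and N8 on it. Across the step C1-C3 forms, N8-C2 forms, C1-N8 breaks and C3-C2 drops to a single bond. The reacting atoms C1, C3, C2 and N8 form a ring of four atoms at the transition state.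

The forecaster reasoned that a cyclic array of four centers would be an unfavourable arrangement. It expected the breaking of an amide carbon-nitrogen bond to be costly as well. The forecaster judged that these two costs would set the barrier. The forecaster mistakenly thought that C3 with its two heteroatoms would push electron density toward C1, though these donors make C2 the nucleophilic carbon. On that premise, the push should start C1-C3 early and leave N8 still mostly attached to C1. The forecaster pictured C1-C3 as a typical partial carbon-carbon bond at the saddle point. The forecaster expected nitrogen migration to lag behind carbon attack, so N8-C2 should be the longer forming bond. The forecaster pictured all three bonds stretched at the saddle point. It concluded that the transition state would be central, midway along the path and resembling neither end.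

On to the energies: unless something else is named, an energy here is an electronic energy at ωB97M-V/def2-TZVP on geometries from B3LYP-D3(BJ)/def2-SVP in the gas phase, and a barrier is counted from the separated molecules. In the split into distortion and interaction, the 30.2 kcal/mol of electronic energy to distort partner A, the 24.6 kcal/mol of electronic energy to distort partner B and the electronic interaction energy of 1.3 kcal/mol between them add up to the barrier of 56.1 kcal/mol in electronic energy above the separated molecules at B3LYP-D3(BJ)/def2-SVP in the gas phase. For the barrier itself, the calculation arrives at a barrier in electronic energy above the separated molecules at ωB97M-V/def2-TZVP//B3LYP-D3(BJ)/def2-SVP in the gas phase that comes to 60.7 kcal/mol. The blind forecast of 50.0 kcal/mol for the barrier in electronic energy above the separated molecules at ωB97M-V/def2-TZVP//B3LYP-D3(BJ)/def2-SVP in the gas phase lies 10.7 kcal/mol under the calculated value.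

The optimised saddle point has C1-C3 measuring 1.93 Å at the transition state, with C1-C3 measuring 1.55 Å at the product end of the path. The blind forecast of 1.95 Å for C1-C3 at the transition state is 0.02 Å longer than the calculated value and counts as a hit. The second forming bond comes next. The calculation shows N8-C2 measuring 2.02 Å, with N8-C2 measuring 1.45 Å at the product end of the path. The blind forecast of 2.15 Å for N8-C2 at the transition state is 0.13 Å longer than the calculated value and counts as a hit. The bond that breaks has C1-N8 measuring 1.35 Å at the reactant end of the path and C1-N8 measuring 1.54 Å at the transition state.

How far has each bond come? Here the charges are IAO charges and the bond orders are of Wiberg's kind, in the IAO basis, at B3LYP-D3(BJ)/def2-SVP. The transition state carries a C1-C3 bond order of 0.46 at the transition state, an N8-C2 bond order of 0.41 and a C1-N8 bond order of 0.84. The double bond of partner B stands at a C3-C2 bond order of 1.24. C1-C3 has covered 50% of the way to its product bond order, N8-C2 has covered 40% of the way to its product bond order and C1-N8 has covered 35% of the way to its product bond order. The three forming and breaking bonds have made 42% of their change in bond order on average, and the step has a synchronicity of 0.90 at the transition state. Finally, on the position of the transition state, the blind forecast that the transition state would be central holds: this is a central transition state.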